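Look at the two molecules you start with. One is `O=CO`, written with labels as `O[CH:3]=[O:2]`: carbon C3 carries a hydrogen, a hydroxyl group and the doubly bonded oxygen O2. The other is `[H]/N=C(/C)N`, with labels `[H]/[N:8]=[C:9](/C)N`: carbon C9 carries a methyl group, an amino group and the doubly bonded nitrogen N8, which holds one hydrogen. The product is `C[C@@:9]1(N)[O:2][C@@H:3](O)[NH:8]1`.

What has to happen between these drawings? Trace the ring of the product: C9, O2, C3, N8 and back to C9, four atoms. N8-C3 forms and C9-O2 forms. C3-O2 drops to a single bond, and C9-N8 drops to a single bond as well. The hydroxyl group stays on C3, the methyl and amino groups stay on C9, and N8 keeps its hydrogen. At the transition state the reacting atoms form a ring of four atoms.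

Now you want numbers before anything is known about this case itself. Where can you borrow them? From relatives.

What makes these reactions one class: N8-C3 and C9-O2 form, and C3-O2 and C9-N8 change their bond order; two reactant molecules; the RGD1 data set, computed anew at B3LYP-D3(BJ)/def2-SVP. Nothing else is shared by rule. The numbers of the class are counted over the 34 reactions of this class from the RGD1 data set that we have computed anew, each with a path of our own that joins its two ends.

Begin with geometry. How long are the two new bonds at the saddle points of these relatives? For the carbon-oxygen contact the count gives a median C9-O2 length of 1.83 Å at the transition states of the class, with a 90th-percentile C9-O2 length of 2.16 Å. For the nitrogen-carbon contact you have a 10th-percentile N8-C3 length of 1.54 Å.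

What does that say for our pair? For the one bond, the class card's estimate of 1.98 Å for N8-C3 at the transition state, made without this reaction, came out 0.43 Å too long. For the other, the class card's estimate of 1.82 Å for C9-O2 at the transition state, made without this reaction, came out 0.34 Å too short. The optimised saddle point itself has lengths of 1.55 Å for N8-C3 and 2.16 Å for C9-O2 at the transition state.

Which of the two new bonds has come further there? A word on the yardstick: the bond orders are of Wiberg's kind, in the IAO basis, at B3LYP-D3(BJ)/def2-SVP. By that yardstick, N8-C3 is further along than C9-O2 at the transition state. And where along the path does the saddle point lie? In the calculation, the saddle point is central.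

Only now the energies, and you need a convention for them: unless something else is named, an energy here is an electronic energy at ωB97M-V/def2-TZVP on geometries from B3LYP-D3(BJ)/def2-SVP in the gas phase, and a barrier is counted from the complex of the two partners.

How high do the relatives sit? The anchor is a median barrier of the class of 41.6 kcal/mol in electronic energy above the complex of the two partners. Toward the bottom of the spread stands a 10th-percentile barrier of the class of 26.3 kcal/mol. The energy balance of the relatives comes as a median reaction energy of the class of 15.1 kcal/mol in electronic energy.

How does the card do for our reaction? Here the class card's estimate of 42.1 kcal/mol for the barrier in electronic energy above the complex of the two partners at ωB97M-V/def2-TZVP//B3LYP-D3(BJ)/def2-SVP in the gas phase, made without this reaction, came out 3.8 kcal/mol too high. How far can you trust such a borrowed number? The test over the relatives yields a mean absolute error of 10.0 kcal/mol for the card's own estimate of the barrier in electronic energy (the median of the other members), each member left out in turn.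

Finally, this reaction's own values. From end to end of the path the calculation finds a reaction energy of 16.5 kcal/mol in electronic energy between the minima at the two ends of the path at ωB97M-V/def2-TZVP//B3LYP-D3(BJ)/def2-SVP in the gas phase. And the climb to the four-atom ring comes out as a barrier of 38.3 kcal/mol in electronic energy above the complex of the two partners at ωB97M-V/def2-TZVP//B3LYP-D3(BJ)/def2-SVP in the gas phase.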